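Which bonds have to be made and which broken, and between which labelled atoms, in `COC(=O)[CH:4]=[N+:5]=[N-:2].CS(=O)(=O)[C:3]#[N:8]>>COC(=O)[C@H:4]1[N:5]=[N:2][N:8]=[C:3]1S(C)(=O)=O`? The step drawn here, read from left to right, is a 1,3-dipolar cycloaddition of a diazo compound to a nitrile. On the left you have two molecules. One is `COC(=O)[CH:4]=[N+:5]=[N-:2]`, methyl diazoacetate: C4 carries a hydrogen and the methyl ester group and is double-bonded to N5, which bears a positive charge, while N2, at the end of the chain, bears a negative one. The other is `CS(=O)(=O)[C:3]#[N:8]`, methanesulfonyl cyanide: C3 is triple-bonded to N8 and single-bonded to the sulfur of the methylsulfonyl group. What do you find on the right? One molecule, `COC(=O)[C@H:4]1[N:5]=[N:2][N:8]=[C:3]1S(C)(=O)=O`, a neutral five-membered ring that runs C4, N5, N2, N8, C3 and back to C4. Two bonds form: C4-C3 joins the two carbons, and N2-N8 joins a nitrogen of each partner. Is anything broken? No pair of atoms comes apart; C4-N5 drops to a single bond, and C3-N8 drops to a double bond. What sits at the reacting atoms in the ring? C4 holds the ester group and a hydrogen and is drawn as a stereocentre of one configuration; C3 holds the methylsulfonyl group. The geometries come from B3LYP-D3(BJ)/def2-SVP and stay the same at both levels; the comparison is of electronic energies in the gas phase; a reaction energy is the difference between the separate, relaxed molecules of the two sides. This step's reaction energy reads -6.1 kcal/mol at B3LYP/def2-SVP and -14.3 kcal/mol at B3LYP-D3(BJ)/def2-SVP; that is a shift of -8.2 kcal/mol. In this class, with 63 steps counted, the same change of level shifts the reaction energy by -6.5 kcal/mol in the median, by -8.5 kcal/mol to -5.0 kcal/mol in eight of ten; this step, one of those counted, lies inside that span. As to a further step of the class, the class's rule gives its reaction energy at B3LYP-D3(BJ)/def2-SVP as the one at B3LYP/def2-SVP less 6.5 kcal/mol, allowing 2.0 kcal/mol, that span's farthest reach from its median; the margin tells how well the one level can stand in for the other in this class, not how accurate either is. Applied to this step, the rule turns -6.1 kcal/mol into -12.6 kcal/mol (less 6.5 kcal/mol), where B3LYP-D3(BJ)/def2-SVP gives -14.3 kcal/mol; 1.7 kcal/mol apart, inside the margin.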